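`C[NH:5][O:6][CH3:3]`

Five atoms make up the ring in which the bonds change at the saddle point: H5, N5, O6, C3 and H3. In the reactant `C[NH:5][O:6][CH3:3]` the nitrogen N5 carries H5 and a methyl group, O6 links N5 to C3, and H3 is one of the hydrogens on C3.

What has to happen to these atoms? The whole step is `C[NH:5][O:6][CH3:3]>>C/[N:5]=[O+:6]\[CH2-:3].[H][H]`. The bond N5-H5 breaks and C3-H3 breaks. The two freed hydrogens meet, and H5-H3 forms, which gives `[H][H]`. What remains is `C/[N:5]=[O+:6]\[CH2-:3]`, drawn with a positive formal charge on O6 and a negative one on C3.

At which level were the structures found? The saddle point and the minima on both sides of it were optimised at B3LYP-D3(BJ)/def2-SVP in the gas phase. The other levels were then applied as single points to those same structures.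

How are the energies counted? The convention is this: unless something else is named, an energy here is an electronic energy at B3LYP-D3(BJ)/def2-SVP in the gas phase, and a barrier is counted from the minimum at the reactant end of the path.

How high is the climb at the level of the geometries? The calculation finds a barrier in electronic energy above the minimum at the reactant end of the path at B3LYP-D3(BJ)/def2-SVP in the gas phase that comes to 75.1 kcal/mol. Between the two ends of the path it has a 62.9 kcal/mol reaction energy in electronic energy between the minima at the two ends of the path at B3LYP-D3(BJ)/def2-SVP in the gas phase.

What does the next level in line say of the same saddle point? Here the result is a barrier in electronic energy above the minimum at the reactant end of the path at M06-2X/def2-TZVP//B3LYP-D3(BJ)/def2-SVP in the gas phase that comes to 82.9 kcal/mol. As for the shift, going from B3LYP-D3(BJ)/def2-SVP to M06-2X/def2-TZVP//B3LYP-D3(BJ)/def2-SVP, in electronic energy in the gas phase, raises the barrier, counted from the minimum at the reactant end of the path, by 7.8 kcal/mol. For the two ends of the path this single point yields a 69.2 kcal/mol reaction energy in electronic energy between the minima at the two ends of the path at M06-2X/def2-TZVP//B3LYP-D3(BJ)/def2-SVP in the gas phase.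

And the remaining level? For the two ends of the path it has a 69.7 kcal/mol reaction energy in electronic energy between the minima at the two ends of the path at ωB97M-V/def2-TZVP//B3LYP-D3(BJ)/def2-SVP in the gas phase. The climb itself comes out as a barrier in electronic energy above the minimum at the reactant end of the path at ωB97M-V/def2-TZVP//B3LYP-D3(BJ)/def2-SVP in the gas phase that comes to 81.6 kcal/mol. Against the level of the geometries, going from B3LYP-D3(BJ)/def2-SVP to ωB97M-V/def2-TZVP//B3LYP-D3(BJ)/def2-SVP, in electronic energy in the gas phase, raises the barrier, counted from the minimum at the reactant end of the path, by 6.6 kcal/mol.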